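Let us put on the board what the forecaster could see, and what it could not. It had the two drawn structures, `C[C:6](=O)[C:2](=O)O[CH:5]=[C:8](C)C` going to `C[C:6](=O)[C:8](C)(C)[CH:5]1O[C:2]1=O`, the list of bonds that change, and the name of the method. It had no energy, no length and no bond order from the calculation.

What do the drawings say by themselves? In the reactant the acetyl carbon C6 is bonded to the ester carbon C2. C2 carries the ester oxygen, and that oxygen leads on to C5, which is doubly bonded to C8 with its two methyl groups. In the product the acetyl group stands on C8. C2, C5 and the oxygen make a three-membered ring, with the carbonyl oxygen still on C2. So C2-C6 breaks, C6-C8 forms, C2-C5 forms, and C8-C5 drops to a single bond.

Now the forecaster's line of thought. The forecaster reasoned that cutting a carbon-carbon bond between two carbonyl carbons would be costly. It reasoned that the acetyl group would have to pass through an arrangement where it is partly bonded to both its old and its new partner. The small ring of the product was expected to put the product above the reactant in energy, so the transition state should look like the product. Some dipolar character was expected to offset only part of these costs, so the barrier was expected to be a large one. The forecaster thought that C2-C5 would already be close to its final length at the saddle point. It reasoned that C6-C8 should be the longer of the two new bonds, because that bond would be made at the carbon with the two methyl groups.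

We turn to the optimised saddle point, where the reacting atoms C2, C5, C8 and C6 form a ring of four atoms. We begin with the bond that closes the lactone ring: the calculation has C2-C5 at 1.88 Å at the transition state, on its way to C2-C5 at 1.45 Å at the product end of the path. The blind forecast of 1.95 Å for C2-C5 at the transition state came out 0.07 Å too long, which counts as a hit. Even so, the bond is longer there than was implied by the separate guess that it would already be close to its final length. The bond that takes up the acetyl group comes next, and the saddle point shows C6-C8 at 1.94 Å. For this second distance, the forecast of 2.15 Å for C6-C8 came out 0.21 Å too long. The bond that is given up completes the set, with C2-C6 at 1.55 Å at the reactant end of the path and C2-C6 at 2.30 Å at the transition state.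

Lengths alone do not tell us how far each bond has come, so we need a second measure; by bond order is meant the Wiberg bond order in the IAO basis, by charge the IAO charge, at B3LYP-D3(BJ)/def2-SVP. On that measure C2-C6 has made 75% of its change in bond order at the transition state, while C6-C8 has made 47% of its change in bond order. For the ring closure, C2-C5 has made 31% of its change in bond order. The former double bond has a bond order of 1.22 for C8-C5. Averaged over the set, the three forming and breaking bonds have made 51% of their change in bond order on average. Where on the path does that place the saddle point? The blind forecast that the transition state would be late does not hold: the transition state is central.

What remains is the height of the climb. One convention before the numbers: barriers are counted from the minimum at the reactant end of the path; unless something else is named they are given in electronic energy, in the gas phase, at M06-2X/def2-TZVP//B3LYP-D3(BJ)/def2-SVP. The two ends of the path are separated by a reaction energy of 6.4 kcal/mol in electronic energy between the minima at the two ends of the path at M06-2X/def2-TZVP//B3LYP-D3(BJ)/def2-SVP in the gas phase. How much does the choice of functional matter for the climb? We can check on fixed geometries: keeping the structures of the saddle point and of the minima on both sides as B3LYP-D3(BJ)/def2-SVP gave them, the barrier in electronic energy above the minimum at the reactant end of the path in the gas phase is 81.2 kcal/mol at B3LYP-D3(BJ)/def2-SVP, 80.0 kcal/mol at ωB97M-V/def2-TZVP and 79.6 kcal/mol at M06-2X/def2-TZVP. Against that last value, the blind forecast of 49.0 kcal/mol for the barrier in electronic energy above the minimum at the reactant end of the path at M06-2X/def2-TZVP//B3LYP-D3(BJ)/def2-SVP in the gas phase came out 30.6 kcal/mol too low.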